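`C[C:4]#[N+:3][CH-:5]/[C:7](C)=[C:2](/c1cccc(Cl)c1)[CH3:6]`

The bonds that have to be made and broken here are H6-C4 and H6-C6, in the reaction as drawn: `C[C:4]#[N+:3][CH-:5]/[C:7](C)=[C:2](/c1cccc(Cl)c1)[CH3:6]>>C/[CH:4]=[N:3]/[CH:5]=[C:7](/C)[C:2](c1cccc(Cl)c1)=[CH2:6]`. The step drawn here, read from left to right, is a [1,6] shift of hydrogen from a methyl group, cis to the dipole on the far carbon of the vinyl group, to the nitrile carbon of a C-vinyl nitrile ylide, giving a 2-azatriene.

What do you have on the left? You have the ylide `C[C:4]#[N+:3][CH-:5]/[C:7](C)=[C:2](\[CH3:6])c1cccc(Cl)c1`. Its chain runs C4, N3, C5, C7, C2, C6. C4 carries a methyl group and a triple bond to the nitrogen. N3 bears a formal positive charge, and C5 bears a formal negative charge and one hydrogen. C7 carries a methyl group and a double bond to C2. What sits at C2? You find a benzene ring with a chlorine meta to the point of attachment, and the methyl carbon C6, which holds H6 and two further hydrogens.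

And on the right? You have the azatriene `[CH2:6]=[C:2](/[C:7](C)=[CH:5]\[N:3]=[CH:4]\C)c1cccc(Cl)c1`, an uncharged molecule. H6-C6 is gone and H6-C4 is new: H6 passes from C6 to C4. C4 now holds a methyl group and the former H6, and its link to the nitrogen is a double bond. What happens along the carbons? C6-C2 rises to a double bond, and C6 is now a methylene end. C2-C7 drops to a single bond. C7-C5 rises to a double bond. Neither N3 nor C5 bears a formal charge now.

Electronic energies in the gas phase are used throughout; the geometries come from B3LYP-D3(BJ)/def2-SVP and stay the same at both levels; reaction energies are differences between the reactant and the product, each at its lowest located minimum. For this step the calculation gives a reaction energy of -21.5 kcal/mol at B3LYP-D3(BJ)/def2-SVP and of -26.9 kcal/mol at ωB97M-V/def2-TZVP, a shift of -5.4 kcal/mol. For this class (166 counted steps), the shift has its median at -4.0 kcal/mol; -5.5 kcal/mol to -2.6 kcal/mol holds eight of ten; this step, one of those counted, lies inside that span. With a further step of this class in hand, the class's rule gives that step's reaction energy at ωB97M-V/def2-TZVP as the one at B3LYP-D3(BJ)/def2-SVP less 4.0 kcal/mol, allowing 1.5 kcal/mol (how far that span reaches from its median); that margin is on the change of level alone. Worked on this step, -21.5 kcal/mol less 4.0 kcal/mol makes -25.5 kcal/mol; at ωB97M-V/def2-TZVP the calculation gives -26.9 kcal/mol; the two values lie 1.4 kcal/mol apart, inside the margin; taken over unchanged, the value at B3LYP-D3(BJ)/def2-SVP would lie 5.4 kcal/mol from the one at ωB97M-V/def2-TZVP.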